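`COC(=O)C[N:7]=[N+:5]=[N-:2].C/[CH:6]=[CH:9]/C>>COC(=O)C[N:7]1[N:5]=[N:2][C@H:9](C)[C@H:6]1C`

`COC(=O)C[N:7]=[N+:5]=[N-:2].C/[CH:9]=[CH:6]/[N+](=O)[O-]>>COC(=O)C[N:7]1[N:5]=[N:2][C@@H:9](C)[C@@H:6]1[N+](=O)[O-]`

The two reactions drawn here belong to one class: read from left to right, each is a 1,3-dipolar cycloaddition of an azide to an alkene.

Both reactions start from the same azide, methyl azidoacetate. It is a methyl ester whose methylene carbon carries the azide chain, with N7 on the methylene, N5 in the middle and N2 at the open end. The partner in each case is an alkene with the double bond C6-C9 and a methyl group on C9. In the methyl member and the nitro member alike, two new bonds form: N7-C6 and N2-C9. No bond breaks outright as drawn. N7-N5 drops to a single bond, and C6-C9 drops to a single bond. The ester group takes no part in the bond changes.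

The one group that is changed stands on C6. The methyl member has a methyl group there, and the nitro member has a nitro group there. In both cases this group sits directly on an atom that gains a bond, and it is trans to the methyl group on C9 in the starting alkene. Each product is a five-membered ring of N7, N5, N2, C9 and C6, with a double bond between N5 and N2. The ester-bearing methylene stays on N7, and C6 and C9 keep their groups.

The geometries come from B3LYP-D3(BJ)/def2-SVP for both levels; the two barriers have the same kind of zero: the separated molecules; which barrier is the lower is said only for gaps over 1.0 kcal/mol; electronic energy and the gas phase apply to every barrier here.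

For the methyl member the barrier at B3LYP-D3(BJ)/def2-SVP is 13.7 kcal/mol, for the nitro member it is 11.0 kcal/mol: the two lie 2.7 kcal/mol apart, and the nitro member has the lower barrier.

The methyl member's barrier stands at 18.0 kcal/mol and the nitro member's at 17.0 kcal/mol at B3LYP-D3(BJ)/def2-TZVP: 1.0 kcal/mol apart, and so too close to call.

From B3LYP-D3(BJ)/def2-SVP to B3LYP-D3(BJ)/def2-TZVP the methyl member's barrier moves by +4.3 kcal/mol and the nitro member's by +6.0 kcal/mol; with its sign, as the nitro member's barrier less the methyl member's, the gap reads -2.7 kcal/mol and then -1.0 kcal/mol: a move of 1.7 kcal/mol.

For the 648 pairs counted in this class, which 640 reactions make up, by size, the median move is 4.1 kcal/mol for a barrier and 0.5 kcal/mol for a gap, and eight gaps of ten move by 1.0 kcal/mol or less; the order that is called at B3LYP-D3(BJ)/def2-SVP, in 382 pairs, stands at B3LYP-D3(BJ)/def2-TZVP in 316, is turned round in none and is too close to call in 66; this pair is among those counted.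

Turning to a further pair of the class, the estimate of the gap at B3LYP-D3(BJ)/def2-TZVP is the gap at B3LYP-D3(BJ)/def2-SVP, to within 1.0 kcal/mol in eight cases of ten; against a gap's 0.5 kcal/mol, a barrier's own median move is 4.1 kcal/mol: twice as much or more; what is counted is what the change of level does to a pair's gap, not the error of either level.

This pair's gap moves by 1.7 kcal/mol, beyond the allowance of 1.0 kcal/mol; the order of the two is called at B3LYP-D3(BJ)/def2-SVP and too close to call at B3LYP-D3(BJ)/def2-TZVP.

How often such an estimate holds was counted on some computed cases of the class; for further cases it may hold less often.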